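`COc1ccccc1[C:6]1=[C:3](C(F)(F)F)[CH2:8][N:2]=[N:4][CH2:1]1`

C6 carries a benzene ring with a methoxy group on the carbon next to the point of attachment, and C3 carries the trifluoromethyl group. These two carbons share the ring's carbon-carbon double bond. C1 and C8 are methylene carbons, with C1 bound to N4 and C8 bound to N2, and N2 and N4 are joined by a double bond. The ring holds six atoms. The step as drawn is `COc1ccccc1[C:6]1=[C:3](C(F)(F)F)[CH2:8][N:2]=[N:4][CH2:1]1>>COc1ccccc1[C:6]([C:3](C(F)(F)F)=[CH2:8])=[CH2:1].[N:2]#[N:4]`.

As drawn, from left to right, this step is a retro-Diels-Alder loss of dinitrogen from a 3,6-dihydropyridazine to a diene.

C8-N2 and C1-N4 break. C8-C3 and C6-C1 rise to double bonds, C3-C6 drops to a single bond, and N4-N2 rises to a triple bond.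

The forecaster reasoned that two weak carbon-nitrogen sigma bonds would be exchanged for the third bond of dinitrogen. It expected the diene to gain conjugation between its two new double bonds. The forecaster judged that the aryl group would conjugate with the new double bond at C6 and that the trifluoromethyl group would do little for the energy balance. It concluded that the step would be downhill. On the barrier, the forecaster reasoned that the stable leaving fragment would hold the climb down, but that two sigma bonds stretching at once would push it up. The forecaster assumed that substituents at the central carbons would barely touch the breaking bonds.

Unless something else is named, an energy here is an electronic energy at ωB97M-V/def2-TZVP on geometries from B3LYP-D3(BJ)/def2-SVP in the gas phase, and a barrier is counted from the reactant at its lowest located minimum. The calculation gives a 13.4 kcal/mol barrier in electronic energy above the reactant at its lowest located minimum at ωB97M-V/def2-TZVP//B3LYP-D3(BJ)/def2-SVP in the gas phase. The blind forecast of 30.0 kcal/mol for the barrier in electronic energy above the reactant at its lowest located minimum at ωB97M-V/def2-TZVP//B3LYP-D3(BJ)/def2-SVP in the gas phase came out 16.6 kcal/mol too high.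

That figure is one of several for a single saddle point, and each kind of energy has its own. Next stands an 11.4 kcal/mol barrier in electronic energy with zero-point energy above the reactant at its lowest located minimum at ωB97M-V/def2-TZVP//B3LYP-D3(BJ)/def2-SVP in the gas phase. Beyond it comes an 11.6 kcal/mol barrier in enthalpy above the reactant at its lowest located minimum at ωB97M-V/def2-TZVP//B3LYP-D3(BJ)/def2-SVP in the gas phase. The following kind is an 11.0 kcal/mol barrier in free energy (harmonic, 1 atm) above the reactant at its lowest located minimum at ωB97M-V/def2-TZVP//B3LYP-D3(BJ)/def2-SVP in the gas phase. A change of standard state gives an 11.0 kcal/mol barrier in free energy (harmonic, 1 M) above the reactant at its lowest located minimum at ωB97M-V/def2-TZVP//B3LYP-D3(BJ)/def2-SVP in the gas phase.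

The treatment of low modes after Grimme places each vibration's entropy between that of a harmonic oscillator and that of a free rotor, closer to the rotor the softer the vibration, while zero-point energy and enthalpy stay harmonic. That treatment gives an 11.3 kcal/mol barrier in free energy (low modes after Grimme, 1 atm) above the reactant at its lowest located minimum at ωB97M-V/def2-TZVP//B3LYP-D3(BJ)/def2-SVP in the gas phase. The change of standard state leaves an 11.3 kcal/mol barrier in free energy (low modes after Grimme, 1 M) above the reactant at its lowest located minimum at ωB97M-V/def2-TZVP//B3LYP-D3(BJ)/def2-SVP in the gas phase.

The starting point of the count is a separate choice. Counting from the other end of the argument, the path's own first minimum yields a 13.2 kcal/mol barrier in electronic energy above the minimum at the reactant end of the path at ωB97M-V/def2-TZVP//B3LYP-D3(BJ)/def2-SVP in the gas phase.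

The step leads to the diene and dinitrogen. The path ends show a reaction energy of -36.3 kcal/mol in electronic energy between the minima at the two ends of the path at ωB97M-V/def2-TZVP//B3LYP-D3(BJ)/def2-SVP in the gas phase. They also show a reaction energy of -31.3 kcal/mol in electronic energy between the minima at the two ends of the path at B3LYP-D3(BJ)/def2-SVP in the gas phase. The relaxed products show a reaction energy of -34.6 kcal/mol in electronic energy between the separate, relaxed molecules of the two sides at ωB97M-V/def2-TZVP//B3LYP-D3(BJ)/def2-SVP in the gas phase. The blind forecast of -45.0 kcal/mol for the reaction energy in electronic energy between the separate, relaxed molecules of the two sides at ωB97M-V/def2-TZVP//B3LYP-D3(BJ)/def2-SVP in the gas phase came out 10.4 kcal/mol too low.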